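What does this step make of its reactant, and which bonds change between which named atoms? In `C[S@@:3](=[O:8])[C:9](C)(CCCC#N)[CH3:2]>>C[S:3][OH:8].C[C:9](CCCC#N)=[CH2:2]`, the sulfur S3 of the sulfoxide carries a methyl group and the oxygen O8 and is bonded to C9, while C9 carries a second methyl group, the methyl carbon C2 with its hydrogen H2, and a chain of three methylene groups that ends in a cyano group. The step drawn here, read from left to right, is a sulfoxide syn elimination. One molecule stands on the left and two stand on the right. The first product, `C[S:3][OH:8]`, has its sulfur S3 bearing the methyl group and singly bonded to O8, and the former H2 sits on O8. The second product, the alkene `[CH2:2]=[C:9](C)CCCC#N`, has C2 as a methylene end, and its C9 bears the methyl group and the cyano-ended chain. H2 passes from C2 to O8: H2-O8 forms and H2-C2 is lost. C9-S3 breaks, and that parts the two products. C2-C9 rises to a double bond. The sulfur-oxygen bond is drawn double on the left and single on the right. The stereo mark at S3 stands in the reactant alone. Both levels are run on one set of geometries, from B3LYP-D3(BJ)/def2-SVP; by reaction energy is meant the difference between the separate, relaxed molecules of the two sides; the comparison is of electronic energies in the gas phase. The reaction energy of this step is 12.4 kcal/mol at B3LYP-D3(BJ)/def2-SVP, 16.5 kcal/mol at B3LYP-D3(BJ)/def2-TZVP; the shift is +4.1 kcal/mol. Over 121 counted steps of this class, the shift has a median of +4.7 kcal/mol, eight of ten from +2.9 kcal/mol to +6.1 kcal/mol; among those counted, this step lies inside that span. On a further step of the class, add 4.7 kcal/mol to the value at B3LYP-D3(BJ)/def2-SVP, and the result estimates that step's reaction energy at B3LYP-D3(BJ)/def2-TZVP, usually to within 1.8 kcal/mol, that span's farthest reach from its median; it is the shift's spread that the margin measures: how near either level comes to the true value is another matter. Applied to this step, the rule turns 12.4 kcal/mol into 17.1 kcal/mol (plus 4.7 kcal/mol); the value computed at B3LYP-D3(BJ)/def2-TZVP is 16.5 kcal/mol; the two values lie 0.6 kcal/mol apart, inside the margin; taken over unchanged, the value at B3LYP-D3(BJ)/def2-SVP would lie 4.1 kcal/mol from the one at B3LYP-D3(BJ)/def2-TZVP.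

How often such an estimate holds was counted on some computed cases of the class; for further cases it may hold less often.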